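Let us begin with what the forecaster could see, and what not. It had the two drawn molecules, the bonds that change, the method and the question; of the calculation's results it had nothing. You have the same drawings in front of you: `N#C[C:6]1=[CH:8]C[CH:4]=[CH:5]1.C[CH:9]=[O:1]>>C[C@@H:9]1[C@@H:8]2C[C@@H:4]([CH:5]=[C:6]2C#N)[O:1]1`. To fix the names, partner A is `N#C[C:6]1=[CH:8]C[CH:4]=[CH:5]1`, which bears C4, C5, C6 and C8, and partner B is `C[CH:9]=[O:1]`, which bears O1 and C9. On the five-membered ring the cyano group stands on C6. C8 and C4 are the two ends of the diene, and a methylene group joins them. What has to happen? C8-C9 forms and C4-O1 forms, and a bicyclic ether with a bridging oxygen results. In the drawings C6-C5 rises to a double bond, while C8-C6 drops to a single bond, C5-C4 drops to a single bond, and C9-O1 drops to a single bond. At the saddle point the reacting atoms form a ring of six, and the approach treated is the exo one.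

How did the forecaster get from there to a barrier? The forecaster judged the two molecules to be poorly matched electronically. It reasoned that the cyano group pulls density out of the diene and that the carbonyl group is itself poor in electrons, so that neither side could act clearly as nucleophile or electrophile. The forecaster thought an uncatalysed aldehyde addition demanding in any case, and it expected the loss of free motion of two molecules to add a further cost in free energy. The barrier should therefore be high.

And the two new bonds? The forecaster expected them to be unequal at the saddle point. It reasoned that C8 meets the more polarisable carbonyl carbon, while the oxygen would engage C4 from a greater distance. The forecaster assumed a reaction close to thermoneutral with a high barrier, so it expected a geometry near the middle of the path.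

Now to the computed geometry. The optimised saddle point has C8-C9 measuring 1.98 Å at the transition state. On this carbon-carbon contact, the forecast of 2.08 Å for C8-C9 was 0.10 Å too long, which counts as a hit. What about the oxygen end? There the structure shows C4-O1 measuring 2.07 Å. The forecast of 2.25 Å for C4-O1 was 0.18 Å too long.

How far have the bonds come? A word on terms: by bond order is meant the Wiberg bond order in the IAO basis, by charge the IAO charge, at B3LYP-D3(BJ)/def2-SVP. With that settled, C8-C9 has made 52% of its change in bond order at the transition state, and C4-O1 has made 36% of its change in bond order. In the calculation, on average the two forming bonds stand at 44% of their change in bond order. As for where the saddle point lies on the path, the blind forecast that the transition state would be central holds: the saddle point is central.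

That leaves the height of the climb. You need the convention for it: barriers are counted from the separated molecules; unless something else is named they are given in free energy (low modes after Grimme, 1 M), in the gas phase, at ωB97M-V/def2-TZVP//B3LYP-D3(BJ)/def2-SVP. The calculation arrives at a barrier of 37.7 kcal/mol in free energy (low modes after Grimme, 1 M) above the separated molecules at ωB97M-V/def2-TZVP//B3LYP-D3(BJ)/def2-SVP in the gas phase. Set against that value, the blind forecast of 31.0 kcal/mol for the barrier in free energy (low modes after Grimme, 1 M) above the separated molecules at ωB97M-V/def2-TZVP//B3LYP-D3(BJ)/def2-SVP in the gas phase was 6.7 kcal/mol too low.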